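Start with what is drawn. The reactant `CO[c:2]1[nH]c[n:4][cH:6]1` is a five-membered ring holding two nitrogens and three carbons. C2 carries the methoxy group and is also bonded to the ring nitrogen that bears a hydrogen. C6 is a ring carbon with one hydrogen, and its other ring neighbour is N4, the nitrogen with no hydrogen on it. The product `C[O+]=[C-:2]NC=[N+:4]=[CH-:6]` is an open chain. C2-C6 breaks, no new bond is made, and the two carbons end up as the two ends of the chain. In the drawing C2 has a negative formal charge beside a positively charged methoxy oxygen, and C6 has a negative formal charge beside a positively charged N4. The reacting atoms at the transition state still trace the ring of five atoms.

What would one expect from these drawings alone? The forecaster reasoned that opening the ring gives up a full carbon-carbon bond along with the special stability of the ring. It thought that the charge-separated ends of the chain would be poorly stabilized with no medium around them. In the forecaster's view the oxygen lone pair of the methoxy group could help at C2 only a little, and the two nitrogens were thought to make up for the loss no better. The barrier was therefore expected to be very high. The forecaster argued that a product so costly to make should put the transition state close to the open chain, with the two carbons already well apart. With a single bond breaking, it reasoned that the charges would shift smoothly along with the stretch, so that no hidden intermediate or second phase should appear.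

Now walk along the path from the ring to the chain. Two conventions are needed for that: unless something else is named, an energy here is an electronic energy at B3LYP-D3(BJ)/def2-SVP in the gas phase, and a barrier is counted from the minimum at the reactant end of the path, and by bond order is meant the Wiberg bond order in the IAO basis, by charge the IAO charge.

The thing to watch is the gap between the two carbons and what is left of their bond. Take a point near the middle of the opening: 51% into the stretch of the path in which the bonds change, the electronic energy at B3LYP-D3(BJ)/def2-SVP in the gas phase stands at 82.3 kcal/mol above the minimum at the reactant end of the path; C2-C6 is 2.26 Å long (bond order 0.58). Where does that bond pass the midpoint of its change? The calculation gives that C2-C6 reaches half of its change at 40% of the stretch of the path in which the bonds change.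

Next, look at the same two carbons close to the end of the stretch, and at what the energy is doing there. The calculation finds that 97% into the stretch of the path in which the bonds change, the electronic energy at B3LYP-D3(BJ)/def2-SVP in the gas phase stands at 88.9 kcal/mol above the minimum at the reactant end of the path; C2-C6 is 2.88 Å long (bond order 0.12).

Where along this walk does the top sit? According to the calculation, the transition state lies at 92% of the stretch of the path in which the bonds change. On that question of position, the blind forecast that the transition state would be late holds: judged by how far the bond changes have come, the transition state is late. On the shape of the path, the forecast that the path would run in one stage holds: the path runs in one stage.

That leaves the height of the climb. The calculation gives an 89.0 kcal/mol barrier in electronic energy above the minimum at the reactant end of the path at B3LYP-D3(BJ)/def2-SVP in the gas phase. An energy evaluated with the second method on the same geometries gives a 92.0 kcal/mol barrier in electronic energy above the minimum at the reactant end of the path at ωB97M-V/def2-TZVP//B3LYP-D3(BJ)/def2-SVP in the gas phase. On the height of the barrier, the blind forecast of 72.0 kcal/mol for the barrier in electronic energy above the minimum at the reactant end of the path at B3LYP-D3(BJ)/def2-SVP in the gas phase came out 17.0 kcal/mol too low.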